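The forecaster's first thought on seeing the structures was that the groups beside the reacting carbons would set the outcome. Look at the drawing with me, from left to right: `FC(F)[CH2:9][OH:5].C1CC1[CH:3]=[O:7]>>FC(F)[CH:9]=[O:5].C1CC1[CH2:3][OH:7]`. As drawn, from left to right, this step is an uncatalysed transfer of two hydrogens from an alcohol to a carbonyl group. Partner A is `[OH:5][CH2:9]C(F)F`, which bears H9, O5, H5 and C9, and partner B is `[O:7]=[CH:3]C1CC1`, which bears C3 and O7.

What can you read off without any calculation? Partner A carries a difluoromethyl group on C9, and partner B carries a cyclopropyl ring on C3. Two bonds must break, H9-C9 and O5-H5, and two must form, H9-C3 and H5-O7. Meanwhile C9-O5 rises to a double bond and C3-O7 drops to a single bond.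

So what would the difluoromethyl group do? The forecaster reasoned that its fluorines would pull electron density strongly away and make C9 a reluctant hydride donor. It also judged that the difluoro aldehyde formed would be a poor carbonyl. And the cyclopropyl ring? The forecaster reasoned that this ring should stabilize the starting aldehyde through overlap of its bent ring bonds with the carbonyl. Turning that aldehyde into an alcohol would then give up some of this stabilization. The forecaster concluded that both effects should place the transition state late, on the product side.

What about the height of the barrier? The forecaster argued that loosening a carbon-hydrogen bond and an oxygen-hydrogen bond at once, with poor orbital alignment, would be the main cost, and that the fluorines would raise that cost further. Now picture the saddle point as the forecaster did. You would find H9 slightly closer to C3 than to C9. It also expected H5 to have moved further toward O7, since proton motion between oxygens should run ahead of hydride motion between carbons.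

Now open the calculation: here the level is ωB97X-D/def2-TZVP//B3LYP-D3(BJ)/def2-SVP in the gas phase, energies are told in enthalpy and a barrier is measured from the complex of the two partners, save where something else is named. How tall is the climb from that complex? The calculation gives a barrier of 35.2 kcal/mol in enthalpy above the complex of the two partners at ωB97X-D/def2-TZVP//B3LYP-D3(BJ)/def2-SVP in the gas phase. The blind forecast of 40.0 kcal/mol for the barrier in enthalpy above the complex of the two partners at ωB97X-D/def2-TZVP//B3LYP-D3(BJ)/def2-SVP in the gas phase was 4.8 kcal/mol too high.

And what separates the two ends of the path? Here you meet a reaction energy of 12.3 kcal/mol in enthalpy between the minima at the two ends of the path at ωB97X-D/def2-TZVP//B3LYP-D3(BJ)/def2-SVP in the gas phase. What lies between those ends? The path has a single stage.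

Next, go to the saddle point and follow the two hydrogens, beginning with the one that travels between the carbons. The optimised structure has H9-C3 at 1.34 Å at the transition state, against H9-C3 at 1.11 Å at the product end of the path. The blind forecast of 1.35 Å for H9-C3 at the transition state was 0.01 Å too long, which counts as a hit. On the side that H9 leaves, you find H9-C9 at 1.32 Å, against H9-C9 at 1.11 Å at the reactant end of the path.

Then take the hydrogen that travels between the oxygens. The same structure shows H5-O7 at 1.12 Å at the transition state, against H5-O7 at 0.97 Å at the product end of the path. The blind forecast of 1.15 Å for H5-O7 at the transition state was 0.03 Å too long, which counts as a hit. On the side that H5 leaves, you can read O5-H5 at 1.28 Å, against O5-H5 at 0.98 Å at the reactant end of the path.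

Distances are one view of the saddle point, and electrons are another. For those, charges are IAO charges and bond orders are Wiberg bond orders in the IAO basis, at B3LYP-D3(BJ)/def2-SVP. Which way does charge travel between the partners? Partner A has given up 0.15 e of charge at the transition state, and partner B has taken up 0.15 e of charge at the transition state. On the carbonyl carbon of partner B, the computed values run from C3 with a charge of 0.27 e at the reactant end of the path to C3 with a charge of 0.15 e at the transition state. Its oxygen runs from O7 with a charge of -0.39 e at the reactant end of the path to O7 with a charge of -0.47 e at the transition state. And what do the frontier orbitals of the two partners say? The gap from the HOMO of partner B to the LUMO of partner A at B3LYP-D3(BJ)/def2-SVP, 7.8 eV, is larger than the gap from the HOMO of partner A to the LUMO of partner B at B3LYP-D3(BJ)/def2-SVP, 7.3 eV.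

Now come back to the bonds themselves, and take H9 again. Around this hydrogen the calculation has a bond order of 0.47 for H9-C9 at the transition state beside a bond order of 0.45 for H9-C3. At the transition state, H9-C9 and H9-C3 are about equally far along. Around H5 you see a bond order of 0.35 for O5-H5 at the transition state beside a bond order of 0.52 for H5-O7. At the transition state, H5-O7 and O5-H5 are about equally far along. How do the two new bonds relate along the path? Along the path H5-O7 and H9-C3 change together.

And the four bonds as a set? The four forming and breaking bonds have made 54% of their change in bond order on average at the transition state. The blind forecast that the transition state would be late does not hold: the saddle point is central.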